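As drawn, the reaction is `CO[c:6]1[cH:8][cH:1]o[cH:5]1.C[CH:4]=[O:9]>>CO[C:6]1=[CH:8][C@H:1]2O[C@@H:5]1[O:9][C@@H:4]2C`. The step drawn here, read from left to right, is a hetero-Diels-Alder reaction of a diene with a heterodienophile.

What sits on and beside the reacting atoms of the diene? The diene is a furan. Its ring oxygen joins C1 and C5, the two carbons at the ends of the diene, and each of these carbons bears one hydrogen. C6, the neighbour of C5, bears a methoxy group. C8, the neighbour of C1, bears one hydrogen.

What does the other molecule bring? It is acetaldehyde. Its carbon, C4, bears a methyl group and a hydrogen and is doubly bonded to O9.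

Which bonds form? Two bonds form, one at each end of the diene. C1-C4 joins the furan to the aldehyde carbon. C5-O9 joins the carbon beside the methoxy-bearing C6 to the aldehyde oxygen.

Which bonds change their order? C4-O9 drops to a single bond. In the furan, drawn with alternating bonds, C1-C8 and C6-C5 each drop to a single bond, and C8-C6 rises to a double bond.

What is new in the product? It is bicyclic, with C1 and C5 as bridgeheads. Three bridges link them: the ring oxygen, the new double bond C8-C6 with its methoxy group, and the pair C4 and O9. C5 now bears two oxygens and a hydrogen.

What shape has the transition state? It is exo, and at it the reacting atoms form a ring of six atoms.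

Geometries from B3LYP-D3(BJ)/def2-SVP; on them electronic energies in the gas phase, barriers from the separated molecules. From M06-2X/def2-TZVP to ωB97M-V/def2-TZVP this step's barrier goes from 27.2 kcal/mol to 26.3 kcal/mol: by -0.9 kcal/mol. Its class, 638 steps computed alike, has a median of -0.2 kcal/mol for that change, with eight of ten from -1.2 kcal/mol to +0.8 kcal/mol: this step lies inside that span. The class's median move, -0.2 kcal/mol, is small: what counts on a next step of this class computed alike is the allowance: the barrier at M06-2X/def2-TZVP with the median added came within 1.0 kcal/mol of the barrier at ωB97M-V/def2-TZVP in eight of ten or more of these steps. Tried on this step: 27.0 kcal/mol expected, 26.3 kcal/mol found at ωB97M-V/def2-TZVP: off by 0.7 kcal/mol, inside the allowance.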